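Student: How high is the barrier when `[H]/N=C(\N)CC(C)(C)CC` gives off ethylene and closes to a cyclopropane, and what does the saddle point look like?

Let me begin with what the forecaster could see, and what not. It had the drawn structures, the list of bonds that change, the level of theory and the medium. It had no number of the calculation. The whole step is `[H]/[N:6]=[C:7](\N)C[C:2](C)(C)[CH2:8][CH3:3]>>C[C:2]1(C)C[C:7]1(N)[NH2:6].[CH2:3]=[CH2:8]`. Read off the drawing, the ethyl group on the quaternary carbon C2 consists of C8 and C3, and C3 carries H3. C2-C8 breaks and C3-H3 breaks. H3 goes over to the imine nitrogen, where N6-H3 forms. C2-C7 forms, and this new bond closes the three-membered ring of `C[C:2]1(C)C[C:7]1(N)[NH2:6]`. What remains of the ethyl group leaves as `[CH2:3]=[CH2:8]`. The reacting atoms H3, C3, C8, C2, C7 and N6 make up a ring of six atoms at the transition state.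

From these structures the forecaster reasoned that the step would be a costly one. It reasoned that a plain ethyl group should offer hardly any electronic help to the breaking of its two bonds. The amidine was thought to be the only help, with a nitrogen that should accept hydrogen readily and a carbon that should welcome C2. The forecaster thought the two methyl groups on C2 would ease the closure, but it expected the small ring with its two amino groups to remain expensive. It also expected an awkward six-membered arrangement, since the hydrogen would have to point toward N6 while C2 approached C7. The forecaster concluded that the barrier should lie above that of ordinary fragmentations of this kind. For the geometry it expected the new bond from C2 to C7 to be long yet partly developed, and it expected the bond from C2 to C8 to be clearly stretched. The forecaster judged bond making and bond breaking to be balanced, so it expected a central transition state.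

Now to the calculation, geometry to begin with. The bond that closes the small ring appears in the optimised saddle point as C2-C7 at 2.25 Å at the transition state, and in the cyclopropane it ends as C2-C7 at 1.53 Å at the product end of the path. On this distance, the blind forecast of 2.20 Å for C2-C7 at the transition state came out 0.05 Å too short, which counts as a hit. The bond that releases ethylene starts as C2-C8 at 1.55 Å at the reactant end of the path, and the saddle point has C2-C8 at 2.28 Å at the transition state. The forecast of 2.15 Å for C2-C8 came out 0.13 Å too short, which counts as a hit. The hydrogen on its way is found with C3-H3 at 1.85 Å and N6-H3 at 1.08 Å.

Next comes the energy, and a convention is needed for it: energies are given in electronic energy at ωB97M-V/def2-TZVP//B3LYP-D3(BJ)/def2-SVP in the gas phase, unless something else is named, and a barrier is counted from the minimum at the reactant end of the path. The climb to the saddle point comes out as a 97.9 kcal/mol barrier in electronic energy above the minimum at the reactant end of the path at ωB97M-V/def2-TZVP//B3LYP-D3(BJ)/def2-SVP in the gas phase. Regarding that height, the blind forecast of 68.0 kcal/mol for the barrier in electronic energy above the minimum at the reactant end of the path at ωB97M-V/def2-TZVP//B3LYP-D3(BJ)/def2-SVP in the gas phase came out 29.9 kcal/mol too low. The step ends with a reaction energy in electronic energy between the minima at the two ends of the path at ωB97M-V/def2-TZVP//B3LYP-D3(BJ)/def2-SVP in the gas phase that comes to 45.5 kcal/mol.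

What remains is how far each bond has come at the top. A word on terms: by bond order is meant the Wiberg bond order in the IAO basis, by charge the IAO charge, at B3LYP-D3(BJ)/def2-SVP. For the hydrogen transfer, C3-H3 has made 86% of its change in bond order at the transition state, and N6-H3 has made 81% of its change in bond order. For the carbon skeleton, C2-C8 has made 60% of its change in bond order, while C2-C7 has made 27% of its change in bond order. On average the four forming and breaking bonds stand at 64% of their change in bond order. As to where the saddle point stands on the path, the blind forecast that the transition state would be central does not hold: the saddle point is late.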